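The forecaster looked at two structures, and I start from its first thought on seeing them. Here they are: `C/[CH:8]=[CH:1]/[CH:9]=[O:7].C1C[CH:4]=[CH:5]1>>C[C@@H:8]1[CH:1]=[CH:9][O:7][C@H:4]2CC[C@@H:5]12`. The step drawn here, read from left to right, is a hetero-Diels-Alder reaction of a heterodiene with an alkene. Partner A is `C/[CH:8]=[CH:1]/[CH:9]=[O:7]`, which bears C1, O7, C8 and C9, and partner B is `[CH:4]1=[CH:5]CC1`, which bears C4 and C5.

I read the drawing before I do anything else. A methyl group sits on C8. C8 and C1 share one double bond, C9 and O7 share another, and a single bond joins C1 to C9. C4 and C5 share the double bond of a four-membered ring. Two bonds form: C8-C5 and O7-C4. So a six-membered ring closes, and it shares C4 and C5 with the four-membered ring. C8-C1 drops to a single bond. C9-O7 drops to a single bond. C5-C4 drops to a single bond. C1-C9 rises to a double bond.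

Now the forecaster's line of thought. The forecaster reasoned that the oxygen would be a poor nucleophile toward a simple alkene. It reasoned that C8 would engage the alkene more readily. The forecaster expected C8-C5 to be well advanced at the transition state and O7-C4 to be still long. The forecaster thought the methyl group on C8 would raise the barrier. It argued that C4 and C5 would lower it as they rehybridized in the small ring. The forecaster concluded that the transition state would be central overall, despite the unequal bonds.

I set those expectations aside. I take the geometry next, one bond at a time. The reacting atoms form a ring of six atoms at the transition state, and its shape is exo.

The optimised structure has C8-C5 at 2.08 Å at the transition state. The forecast of 2.15 Å for C8-C5 proved 0.07 Å too long, which counts as a hit.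

Then the carbon-oxygen bond. The calculation places O7-C4 at 2.13 Å. The forecast of 2.55 Å for O7-C4 proved 0.42 Å too long.

I need the end point for scale. The path ends with C8-C5 at 1.54 Å at the product end of the path and O7-C4 at 1.41 Å.

Lengths alone leave me short of a measure, so I switch to bond orders. By bond order is meant the Wiberg bond order in the IAO basis, by charge the IAO charge, at B3LYP-D3(BJ)/def2-SVP. For the two new bonds I read a bond order of 0.43 for C8-C5 at the transition state and a bond order of 0.29 for O7-C4. For the three old bonds of the framework I read a bond order of 1.40 for C8-C1, a bond order of 1.52 for C9-O7 and a bond order of 1.43 for C5-C4. The link between the two old double bonds stands at a bond order of 1.37 for C1-C9.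

How far has each new bond come? C8-C5 has made 44% of its change in bond order. O7-C4 has made 31% of its change in bond order. The two forming bonds have made 38% of their change in bond order on average. The pairing of the two bonds is put in one figure, a synchronicity of 0.83 at the transition state. Along the path the bonds change in one stage. The blind forecast that the transition state would be central does not hold: this is an early transition state.

Where does the charge go? Partner A has taken up 0.16 e of charge at the transition state. Partner B has given up 0.16 e of charge at the transition state.

Which pair of orbitals is involved? I write down the two levels that face each other: the LUMO of partner A at -1.8 eV at B3LYP-D3(BJ)/def2-SVP and the HOMO of partner B at -6.8 eV at B3LYP-D3(BJ)/def2-SVP. The gap from the HOMO of partner A to the LUMO of partner B at B3LYP-D3(BJ)/def2-SVP, 7.3 eV, is larger than the gap from the HOMO of partner B to the LUMO of partner A at B3LYP-D3(BJ)/def2-SVP, 5.1 eV.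

That leaves the energies, and I want them in order. Here the level is ωB97M-V/def2-TZVP//B3LYP-D3(BJ)/def2-SVP in the gas phase, energies are told in electronic energy with zero-point energy and a barrier is measured from the separated molecules, save where something else is named.

I begin with the cost of the climb, split by partner. The 17.1 kcal/mol of electronic energy to distort partner A, the 10.5 kcal/mol of electronic energy to distort partner B and the electronic interaction energy of -11.6 kcal/mol between them add up to the barrier of 16.0 kcal/mol in electronic energy above the separated molecules at B3LYP-D3(BJ)/def2-SVP in the gas phase.

Now the whole step, from one side to the other. The calculation gives a reaction energy of -27.4 kcal/mol at ωB97M-V/def2-TZVP//B3LYP-D3(BJ)/def2-SVP in the gas phase, in electronic energy with zero-point energy, between the separate, relaxed molecules of the two sides.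

One number remains, the height itself. The climb comes out as a 24.2 kcal/mol barrier at ωB97M-V/def2-TZVP//B3LYP-D3(BJ)/def2-SVP in the gas phase, in electronic energy with zero-point energy, above the separated molecules. The blind forecast of 24.0 kcal/mol for the barrier in electronic energy with zero-point energy above the separated molecules at ωB97M-V/def2-TZVP//B3LYP-D3(BJ)/def2-SVP in the gas phase proved 0.2 kcal/mol too low, which counts as a hit.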